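`COc1ccc([Se:9]C)cc1.[CH2:8]1[O:5][O:4]1`

Se9 carries a methyl group and an aryl ring, and that ring has a methoxy group at the position opposite selenium. The partner is a three-membered ring of C8, O4 and O5, with two hydrogens on C8. The reaction as drawn is `COc1ccc([Se:9]C)cc1.[CH2:8]1[O:5][O:4]1>>COc1ccc([Se@@:9](C)=[O:5])cc1.[CH2:8]=[O:4]`. The step drawn here, read from left to right, is an oxidation of a selenide to the selenoxide by a dioxirane. Se9-O5 forms, while O5-O4 and O5-C8 break. O4-C8 rises to a double bond, and C8 and O4 leave as a separate molecule.

From the structures one would expect Se9 to be a strong nucleophile. The forecaster reasoned that the methoxy group would push electron density toward Se9. With only hydrogens on C8, the small ring should be a very reactive electrophile. Both points should make for a low barrier. The forecaster argued that the selenium lone pair would fill the antibonding orbital of O5-O4. On this reasoning, the breaking of O5-O4 should run ahead of the formation of Se9-O5. The forecaster expected O5-C8 to stay intact through the transition state. The forecaster pictured a path that would run in two stages: cleavage of O5-O4 coupled to bonding at Se9, then collapse of O5-C8 to release the two products. The forecaster reasoned that the process would be strongly exothermic, so the transition state should lie early.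

The path of the calculation can now be followed. The level is B3LYP-D3(BJ)/def2-SVP in the gas phase, the energies are given in electronic energy and a barrier is counted from the complex of the two partners, unless something else is named. The bond orders are of Wiberg's kind, in the IAO basis and the charges are IAO charges.

Where does the transition state lie? 24% of the stretch of the path in which the bonds change lies before the transition state. Look at the three bonds at O5: 24% into the stretch of the path in which the bonds change, the electronic energy at B3LYP-D3(BJ)/def2-SVP in the gas phase stands at 3.0 kcal/mol above the complex of the two partners; Se9-O5 is 2.45 Å long (bond order 0.28), O5-O4 is 1.73 Å long (0.67), O5-C8 is 1.39 Å long (0.94). As to its position, the blind forecast that the transition state would be early holds: at the transition state the three forming and breaking bonds stand, on average, at 19% of their change in bond order; under 40% counts as early and over 60% as late, so it is early; the per cent of the stretch measures something else, the place on the way. The blind forecast that the path would run in two stages does not hold: the path runs in one stage.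

Do the bonds change together or one after the other? Along the path O5-C8 lags behind O5-O4. The blind forecast that O5-O4 would change before Se9-O5 along the path stays open: the calculation does not settle it.

How high is the barrier? The calculation gives a barrier of 11.6 kcal/mol in electronic energy above the complex of the two partners at ωB97M-V/def2-TZVP//B3LYP-D3(BJ)/def2-SVP in the gas phase. The path's own energies give a barrier of 3.0 kcal/mol in electronic energy above the complex of the two partners at B3LYP-D3(BJ)/def2-SVP in the gas phase. The blind forecast of 9.0 kcal/mol for the barrier in electronic energy above the complex of the two partners at B3LYP-D3(BJ)/def2-SVP in the gas phase came out 6.0 kcal/mol too high.

The bond to watch now is O5-C8, beside Se9-O5: 75% into the stretch of the path in which the bonds change, the electronic energy at B3LYP-D3(BJ)/def2-SVP in the gas phase stands at 11.2 kcal/mol below the complex of the two partners; Se9-O5 is 1.77 Å long (bond order 0.98), O5-O4 is 2.28 Å long (0.15), O5-C8 is 1.73 Å long (0.43). The path goes on beyond the point at 75% of that stretch: the energy there is still 26.6 kcal/mol above the minimum at the product end of the path. The whole step has a reaction energy of -37.8 kcal/mol in electronic energy between the minima at the two ends of the path at B3LYP-D3(BJ)/def2-SVP in the gas phase.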